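The forecaster had the two structures, the list of bonds that change, the level of theory and the medium in view, and it saw no number of the calculation. Partner A is `[CH2:8]=[N:5]CN`, which bears N5 and C8, and partner B is `C[NH:7][C:4]#N`, which bears C4 and N7. Partner A carries a carbon-nitrogen double bond between C8 and N5, and an aminomethyl group stands on N5. Partner B carries a methyl group on N7, and N7 is joined to C4, the carbon of the cyano group. In the product N7 is bonded to C8 and N5 is bonded to C4, so the cyano group has moved from one nitrogen to the other. Two bonds form, C8-N7 and N5-C4. One bond breaks, N7-C4, and C8-N5 drops to a single bond. At the transition state the reacting atoms form a ring of four atoms.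

The forecaster reasoned that N7 would act as the nucleophile toward C8. It reasoned that N5 would then attack C4 and displace N7 from it. The forecaster pictured C4 bridged between the two nitrogens in a displacement at a digonal carbon. The forecaster argued that two bonds forming and one breaking in a single motion through a four-membered ring would carry an electronic cost. The forecaster expected a further cost from a hypervalent-like arrangement at the cyano carbon. The forecaster judged that the methyl on N7 and the aminomethyl on N5 would give only weak help. It reasoned that the addition across the double bond would be mildly favourable, and it thought that the concerted cyano migration would outweigh that gain. The forecaster concluded that these costs would set the height of the barrier. It expected the migrating carbon to sit roughly midway between the two nitrogens. The forecaster expected N7-C4 to be stretched from its normal single-bond value. It expected N5-C4 to be somewhat longer than that stretched bond. The forecaster concluded that the transition state would be central.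

The height of the step comes next. Barriers are counted from the separated molecules; unless something else is named they are given in electronic energy, in the gas phase, at B3LYP-D3(BJ)/def2-SVP. The calculation gives a 50.8 kcal/mol barrier in electronic energy above the separated molecules at M06-2X/def2-TZVP//B3LYP-D3(BJ)/def2-SVP in the gas phase. Beside it stands a 50.4 kcal/mol barrier in electronic energy above the separated molecules at ωB97M-V/def2-TZVP//B3LYP-D3(BJ)/def2-SVP in the gas phase. The reference value is a 43.8 kcal/mol barrier in electronic energy above the separated molecules at B3LYP-D3(BJ)/def2-SVP in the gas phase. The blind forecast of 35.0 kcal/mol for the barrier in electronic energy above the separated molecules at B3LYP-D3(BJ)/def2-SVP in the gas phase was 8.8 kcal/mol too low.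

How the step unfolds is the next question. The path has a single stage. The frontier orbitals place the HOMO of partner A at -6.7 eV at B3LYP-D3(BJ)/def2-SVP and the LUMO of partner A at 0.1 eV at B3LYP-D3(BJ)/def2-SVP. For the other molecule they place the HOMO of partner B at -7.0 eV at B3LYP-D3(BJ)/def2-SVP and the LUMO of partner B at 0.5 eV at B3LYP-D3(BJ)/def2-SVP. The gap from the HOMO of partner A to the LUMO of partner B at B3LYP-D3(BJ)/def2-SVP, 7.2 eV, and the gap from the HOMO of partner B to the LUMO of partner A at B3LYP-D3(BJ)/def2-SVP, 7.1 eV, are about the same.

The geometry of the saddle point comes next, starting with the bond that N5 makes to the cyano carbon. The optimised structures have N5-C4 at 1.33 Å at the product end of the path and N5-C4 at 1.64 Å at the transition state. The forecast of 2.00 Å for N5-C4 was 0.36 Å too long. The bond from C4 to N7 is the one that breaks. Its length runs from N7-C4 at 1.33 Å at the reactant end of the path to N7-C4 at 1.48 Å at the transition state. The forecast of 1.85 Å for N7-C4 was 0.37 Å too long. Set side by side, N7-C4 at the transition state, 1.48 Å, is shorter than N5-C4, 1.64 Å. The bond from N7 to C8 is the remaining one to form, and C8-N7 at the transition state, 2.03 Å, is longer than N5-C4, 1.64 Å.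

The distribution of electrons at the saddle point is the next question. The bond orders are of Wiberg's kind, in the IAO basis and the charges are IAO charges. Between the molecules, partner A has given up 0.11 e of charge at the transition state, and partner B has taken up 0.11 e of charge at the transition state. Within partner A, C8 carries a charge of -0.13 e on C8 at the reactant end of the path and a charge of -0.04 e on C8 at the transition state. N5 beside it carries a charge of -0.25 e on N5 at the reactant end of the path and a charge of -0.27 e on N5 at the transition state. Within partner B, C4 carries a charge of 0.21 e on C4 at the reactant end of the path and a charge of 0.19 e on C4 at the transition state. N7 carries a charge of -0.33 e on N7 at the reactant end of the path and a charge of -0.28 e on N7 at the transition state.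

The bonds themselves can then be read at the saddle point. The two bonds that form have a bond order of 0.44 for C8-N7 and a bond order of 0.63 for N5-C4. The two remaining bonds have a bond order of 0.88 for N7-C4 and a bond order of 1.33 for C8-N5. Measured between the ends of the path, C8-N7 has made 41% of its change in bond order, and N5-C4 has made 52% of its change in bond order. The forecaster's order of events, with N7 attacking C8 and N5 then attacking C4, does not hold: N5-C4 is ahead of C8-N7. For the breaking bond, N7-C4 has made 29% of its change in bond order. At the transition state, N7-C4 is less advanced than N5-C4. The three forming and breaking bonds have made 41% of their change in bond order on average at the transition state. The blind forecast that the transition state would be central holds: the transition state is central.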